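Two bonds have to be made in `CO[C:1](C)=[C:6]=O.CC(C)OC[CH:5]=[O:3]>>CO[C@@:1]1(C)[C:6](=O)[O:3][C@@H:5]1COC(C)C`: C1-C5 and C6-O3. Two others change in the drawing: C1-C6 drops to a single bond, and C5-O3 drops to a single bond. As drawn, from left to right, this step is a [2+2] cycloaddition of a ketene with a carbonyl compound to a beta-lactone.

Left side, partner by partner. In `CO[C:1](C)=[C:6]=O`, C1 carries a methoxy group and a methyl group and is double-bonded to C6. C6 has a second double bond, to an unlabelled oxygen, so its two neighbours are C1 and that oxygen. In `CC(C)OC[CH:5]=[O:3]`, C5 is the aldehyde carbon: it bears one hydrogen, is double-bonded to O3, and is tied to a methylene group. That methylene leads through an ether oxygen to an isopropyl group. So each partner brings one double bond: C1-C6 from one side, C5-O3 from the other.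

Right side: `CO[C@@:1]1(C)[C:6](=O)[O:3][C@@H:5]1COC(C)C`. It holds a four-membered ring. Walking round that ring gives C1, C5, O3, C6 and back to C1. C6 keeps its unlabelled oxygen, now as a carbonyl oxygen. C1 still holds the methoxy and methyl groups, and C5 holds its hydrogen and the side chain with the isopropyl ether. C1 and C5 are both drawn as stereocentres. The atoms to watch are C1, C5, O3 and C6.

Conventions for these notes: unless something else is named, an energy here is an electronic energy at B3LYP-D3(BJ)/def2-SVP in the gas phase, and a barrier is counted from the complex of the two partners. Also, bond orders are Wiberg bond orders in the IAO basis.

Take C1-C5 and C6-O3 along the computed path: 25% into the stretch of the path in which the bonds change, the electronic energy at B3LYP-D3(BJ)/def2-SVP in the gas phase stands at 23.6 kcal/mol above the complex of the two partners; C1-C5 is 2.47 Å long (bond order 0.23), C6-O3 is 1.71 Å long (0.48).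

Where does the transition state lie? The transition state comes at 26% of the stretch of the path in which the bonds change.

How high is the barrier? The climb comes out as a barrier in electronic energy above the complex of the two partners at B3LYP-D3(BJ)/def2-SVP in the gas phase that comes to 23.7 kcal/mol. Beside it stands a barrier in electronic energy above the complex of the two partners at ωB97M-V/def2-TZVP//B3LYP-D3(BJ)/def2-SVP in the gas phase that comes to 25.4 kcal/mol.

How far have C1-C5 and C6-O3 come at the transition state? The two forming bonds have made 36% of their change in bond order at the transition state, on average: by that measure (under 40% early, over 60% late) it is early; where it lies on the way, in per cent of the stretch, is another measure.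

Back to C1-C5 and C6-O3 once more: 75% into the stretch of the path in which the bonds change, the electronic energy at B3LYP-D3(BJ)/def2-SVP in the gas phase stands at 2.7 kcal/mol above the complex of the two partners; C1-C5 is 1.73 Å long (bond order 0.83), C6-O3 is 1.39 Å long (0.96).

The point at 75% of that stretch is not the path's end: its energy stands 34.9 kcal/mol above the minimum at the product end of the path. The step has a reaction energy of -32.2 kcal/mol in electronic energy between the minima at the two ends of the path at B3LYP-D3(BJ)/def2-SVP in the gas phase.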